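On seeing `C[N+:6](C)([C@H:5](C1CC1)[CH:7]=[CH2:9])[O-:1]>>C[N:6](C)[O:1][CH2:9]/[CH:7]=[CH:5]/C1CC1` the forecaster thought of a single concerted move with no intermediate. The step drawn here, read from left to right, is a [2,3]-Meisenheimer rearrangement of an allylic amine oxide.

What can be read off the drawing? On the left N6 carries a formal positive charge and two methyl groups, O1 carries a formal negative charge, and C5 bears a three-membered ring and the vinyl group C7-C9. On the right O1 is bonded to N6 and C9, N6 is neutral, and the cyclopropyl ring stands on the new double bond. C9-O1 forms and C5-N6 breaks, while C7-C5 rises to a double bond and C9-C7 drops to a single bond.

What would someone with only these structures make of that? The forecaster reasoned that the step should release a great deal of energy because the separated charges on N6 and O1 would cancel. It concluded that such a step should have an early transition state. The forecaster argued that the cyclopropyl ring on C5 should help as C5-N6 loosens. It reasoned that the negative oxygen should be a good nucleophile toward the terminal carbon C9. The forecaster concluded that these two effects should keep the barrier down. For the geometry it expected C5-N6 to be stretched beyond a normal single bond. It expected C9-O1 to stay slightly longer than C5-N6.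

Three things now need checking: the height of the climb, the two lengths and the position of the saddle point. Any height needs its terms stated: what follows is electronic energy at ωB97M-V/def2-TZVP on geometries from B3LYP-D3(BJ)/def2-SVP in the gas phase, with each barrier counted from the reactant at its lowest located minimum, wherever nothing else is named. How high, then, is the climb? The calculation gives a 20.9 kcal/mol barrier above the reactant at its lowest located minimum, in electronic energy at ωB97M-V/def2-TZVP//B3LYP-D3(BJ)/def2-SVP in the gas phase. The blind forecast of 20.0 kcal/mol for the barrier in electronic energy above the reactant at its lowest located minimum at ωB97M-V/def2-TZVP//B3LYP-D3(BJ)/def2-SVP in the gas phase lies 0.9 kcal/mol under the calculated value and counts as a hit. And where does the step end? It closes with a -13.0 kcal/mol reaction energy between the reactant and the product, each at its lowest located minimum, in electronic energy at ωB97M-V/def2-TZVP//B3LYP-D3(BJ)/def2-SVP in the gas phase.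

Now the bonds, starting with the one that breaks. For C5-N6 the path starts from a C5-N6 distance of 1.57 Å at the reactant end of the path and passes through a C5-N6 distance of 2.11 Å at the transition state. The forecast of 2.05 Å for C5-N6 is 0.06 Å shorter than the calculated value and counts as a hit. What of the forming bond? It settles at a C9-O1 distance of 1.42 Å at the product end of the path, and on the way the path crosses a C9-O1 distance of 2.35 Å at the transition state. The forecast of 2.10 Å for C9-O1 is 0.25 Å shorter than the calculated value.

Lengths are one measure and bond orders another: by bond order is meant the Wiberg bond order in the IAO basis, by charge the IAO charge, at B3LYP-D3(BJ)/def2-SVP. For the two bonds drawn as forming and breaking, the calculation assigns a C9-O1 bond order of 0.22 at the transition state and a C5-N6 bond order of 0.39. The carbon chain carries a C7-C5 bond order of 1.30 and a C9-C7 bond order of 1.66. What happens to the charges on the two heteroatoms? The oxygen moves from -0.71 e on O1 at the reactant end of the path to -0.50 e on O1 at the transition state. For the nitrogen the pair is 0.28 e on N6 at the reactant end of the path and 0.18 e on N6 at the transition state.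

How far has each bond come on its way? C9-O1 has covered 22% of the way to its product bond order, and C5-N6 has covered 55% of the way to its product bond order. At the transition state, C5-N6 is further along than C9-O1. The two forming and breaking bonds have made 38% of their change in bond order on average at the transition state. The blind forecast that the transition state would be early holds: the saddle point is early.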